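Bonds to make and break in `C[C:6](=[CH2:3])[CH2:7][O:1][S@@:9](=O)C(F)(F)F>>C[C:6]([CH2:3][S:9](=O)(C(F)(F)F)=[O:1])=[CH2:7]`: C3-S9 forms, C7-O1 breaks. The step drawn here, read from left to right, is a [2,3] rearrangement of an allyl sulfinate to an allyl sulfone.

Reading the drawing: S9 holds O1, a second oxygen and the trifluoromethyl group. O1 links S9 to C7, and C7 sits on C6, which carries a methyl group and the double bond to the terminal methylene C3. S9 has to bond to C3 and O1 has to leave C7, and the reacting atoms C3, C6, C7, O1 and S9 form a ring of five atoms at the transition state. The allyl part shifts in the same step: C3-C6 drops to a single bond, C6-C7 rises to a double bond, and O1-S9 gains double-bond character.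

Open questions for later me. Does one of the two bonds go first? How stretched are they at the saddle point? Where does the charge go as O1 comes off C7? How high is the climb, and where does the step end?

Start with the geometry. The saddle point has 2.55 Å for C3-S9 and 2.14 Å for C7-O1 at the transition state, with a single imaginary frequency of 294i cm-1. The ends of the path give the scale: C7-O1 at 1.44 Å at the reactant end of the path and C3-S9 at 1.83 Å at the product end of the path. In the motion of that mode, C7-O1 makes up 80% of the stretching of the two forming and breaking bonds in the imaginary mode.

Now progress. The bond orders are of Wiberg's kind, in the IAO basis and the charges are IAO charges, at B3LYP-D3(BJ)/def2-SVP. Here C3-S9 has made 27% of its change in bond order at the transition state, and C7-O1 has made 66% of its change in bond order. As for the sequence, along the path the bonds change in one stage, and along the path C7-O1 changes before C3-S9. The allyl carbons and the sulfur-oxygen link at the saddle point show a bond order of 1.42 for C6-C7 at the transition state, a bond order of 1.47 for C3-C6 and a bond order of 1.03 for O1-S9.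

Where between the two ends does that place the saddle point? On average the two forming and breaking bonds stand at 47% of their change in bond order, and this is a central transition state.

On the charge, the oxygen in the breaking bond goes from -0.57 e on O1 at the reactant end of the path to -0.76 e on O1 at the transition state. The sulfur goes from 1.21 e on S9 at the reactant end of the path to 1.39 e on S9 at the transition state.

Now the energy. Unless the sentence names something else, read every energy as free energy (low modes after Grimme, 1 M) at ωB97M-V/def2-TZVP on geometries from B3LYP-D3(BJ)/def2-SVP in the gas phase and every barrier as measured from the minimum at the reactant end of the path. In the calculation, level after level on the same structures (the saddle point and the minima on both sides, from B3LYP-D3(BJ)/def2-SVP), the barrier in free energy (low modes after Grimme, 1 M) above the minimum at the reactant end of the path in the gas phase reads 34.0 kcal/mol at B3LYP-D3(BJ)/def2-SVP, 40.2 kcal/mol at M06-2X/6-311+G(d,p), 36.9 kcal/mol at ωB97X-D/6-311+G(d,p), 33.5 kcal/mol at ωB97X-D/def2-TZVP and 35.1 kcal/mol at ωB97M-V/def2-TZVP.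

Where does the step end? The path closes with a reaction energy that comes to -7.6 kcal/mol between the minima at the two ends of the path, in free energy (low modes after Grimme, 1 M) at ωB97M-V/def2-TZVP//B3LYP-D3(BJ)/def2-SVP in the gas phase.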